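On the board: `F[C:8](F)(F)[C:3](=[O:9])[N-:4][Br:5]>>F[C:8](F)(F)[N:4]=[C:3]=[O:9].[Br-:5]`.

The forecaster thought that the nitrogen anion would push out bromide, and that the trifluoromethyl group would pass from C3 to N4 across the carbon-nitrogen bond. The step drawn here, read from left to right, is a Hofmann rearrangement of an N-haloamide anion to an isocyanate and a halide ion.

Let us read the drawing slowly before we go on. On the left, C3 carries O9 by a double bond, and C8 and N4 by single bonds. C8 is the carbon of the trifluoromethyl group. N4 bears the negative charge and the bromine Br5. On the right, C8 sits on N4, C3 stands between N4 and O9 with a double bond to each, and Br5 has left as a bromide ion. So three bonds are at stake in the drawing: C8-C3 breaks, C8-N4 forms and N4-Br5 breaks. C3-N4 rises to a double bond in the same step.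

Now we follow the forecaster toward a height for the barrier. The forecaster reasoned that a migrating group must donate electron density into a bridge over the carbon-nitrogen bond. It reasoned that the three fluorines would make C8 strongly electron-poor and a reluctant migrant. The forecaster expected some help from O9 as C3 goes from trigonal toward linear. The push of the nitrogen anion should help too. The forecaster expected the poor migrating ability to push the barrier up all the same.

The saddle point comes next. The forecaster pictured a bridge with C8 roughly equidistant from C3 and N4. It reasoned that a poor migrant would need C8-C3 stretched before the new bond could compensate. It expected C8-N4 to be slightly the longer of the two. The forecaster concluded that the transition state would sit midway between the amide anion and the isocyanate, and that it would count as central.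

Now we open the calculation. Energies are given in electronic energy at ωB97M-V/def2-TZVP//B3LYP-D3(BJ)/ma-def2-SVP (with p functions on hydrogen) in a conductor-like polarizable continuum model of water, unless something else is named, and a barrier is counted from the minimum at the reactant end of the path; the geometries were optimised in that medium too. We take the height of the step to begin with. The calculation gives for this step a barrier in electronic energy above the minimum at the reactant end of the path at ωB97M-V/def2-TZVP//B3LYP-D3(BJ)/ma-def2-SVP (with p functions on hydrogen) in a conductor-like polarizable continuum model of water that comes to 33.0 kcal/mol. The blind forecast of 28.0 kcal/mol for the barrier in electronic energy above the minimum at the reactant end of the path at ωB97M-V/def2-TZVP//B3LYP-D3(BJ)/ma-def2-SVP (with p functions on hydrogen) in a conductor-like polarizable continuum model of water was 5.0 kcal/mol too low. The step as a whole carries a -39.6 kcal/mol reaction energy in electronic energy between the minima at the two ends of the path at ωB97M-V/def2-TZVP//B3LYP-D3(BJ)/ma-def2-SVP (with p functions on hydrogen) in a conductor-like polarizable continuum model of water.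

Now the bonds on the board, one at a time, starting with the one that the migrating carbon leaves. The path opens with C8-C3 measuring 1.56 Å at the reactant end of the path, and the computed saddle point has C8-C3 measuring 1.95 Å at the transition state. The forecast of 1.95 Å for C8-C3 was exactly right, which counts as a hit.

Next we look at the bond that the migrating carbon makes. The path closes with C8-N4 measuring 1.39 Å at the product end of the path, and the saddle point carries C8-N4 measuring 2.07 Å at the transition state. The forecast of 2.00 Å for C8-N4 was 0.07 Å too short, which counts as a hit.

The bromine remains. For its bond to nitrogen we have N4-Br5 measuring 1.92 Å at the reactant end of the path, then N4-Br5 measuring 2.48 Å at the transition state.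

Lengths leave open how the electrons are moving, and for that we turn to another kind of number. Charges are IAO charges and bond orders are Wiberg bond orders in the IAO basis, at B3LYP-D3(BJ)/ma-def2-SVP (with p functions on hydrogen). Bromine starts from Br5 with a charge of -0.02 e at the reactant end of the path and arrives at Br5 with a charge of -0.63 e at the transition state. Nitrogen shows N4 with a charge of -0.56 e at the reactant end of the path, then N4 with a charge of -0.35 e at the transition state. At the carbonyl carbon we have C3 with a charge of 0.33 e at the reactant end of the path, then C3 with a charge of 0.45 e at the transition state. The migrating carbon has C8 with a charge of 0.77 e at the reactant end of the path, then C8 with a charge of 0.76 e at the transition state.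

Now the bond orders at the saddle point. The optimised structure has C3-N4 with a bond order of 1.78 and O9-C3 with a bond order of 1.74. The bond order of C8-C3 at the transition state, 0.35, and that of N4-Br5, 0.37, are about the same. Beside them stands C8-N4 with a bond order of 0.29 at the transition state.

We can count these as progress along each bond. C8-N4 has covered 26% of the way to its product bond order, while C8-C3 has covered 60% of the way to its product bond order. N4-Br5 has covered 61% of the way to its product bond order. The three forming and breaking bonds have made 49% of their change in bond order on average, with a synchronicity of 0.76 at the transition state beside it. Along the path the bonds change in one stage. As for where the saddle point lies between the two ends, the blind forecast that the transition state would be central holds: the saddle point is central.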